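Two bonds have to be made in `COc1ccc([N:1]=[N+:4]=[N-:2])cc1.C[C:8]#[C:7]Br>>COc1ccc(-[n:1]2[n:4][n:2][c:7](Br)[c:8]2C)cc1`: N1-C8 and N2-C7. No bond has to be broken outright. N1-N4, N4-N2 and C8-C7 remain between the same atoms, each at reduced order.

As drawn, from left to right, this step is a 1,3-dipolar cycloaddition of an azide to an alkyne.

What does the azide bring? It carries a chain of three nitrogens, N1, N4 and N2, in that order. N1 is bonded to a benzene ring, and a methoxy group stands para to N1 on that ring. N4, in the middle of the chain, carries the formal positive charge. N2, at the free end, carries the formal negative charge. The two ends of the chain are the atoms that receive new bonds, and N4 receives none.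

What does the alkyne bring? Its two reacting atoms, C7 and C8, are joined by a triple bond. C7 bears a bromine atom and C8 bears a methyl group. Neither carbon carries a hydrogen.

Which end of the azide meets which end of the alkyne? The step as drawn holds one pairing. N1, the nitrogen with the benzene ring on it, is joined to C8, the carbon with the methyl group. N2, the nitrogen with no substituent, is joined to C7, the carbon with the bromine.

What stays untouched? The benzene ring, its methoxy group, the carbon-bromine bond and the methyl group stand alike on both sides, and every atom of the two molecules is present in the one product.

What is new in the product? A five-membered triazole ring now contains N1, N4, N2, C7 and C8. N1 bears the methoxyphenyl group, C8 the methyl group and C7 the bromine, while N4 and N2 bear no substituent and no formal charge.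

In this class two molecules meet at the saddle point; level, geometries and harmonic frequencies: B3LYP-D3(BJ)/def2-SVP; ideal gases, 298.15 K, 1 atm each; barriers count from the separated molecules. From electronic to Gibbs free energy a barrier adds three changes: zero-point energy, thermal enthalpy, and entropy times minus the temperature. A correction of +12.0 kcal/mol leads from 15.8 kcal/mol in electronic energy to 27.8 kcal/mol in free energy. Two molecules become one unit at the saddle point, so free motion turns into vibration: the entropy term alone comes to +11.7 kcal/mol. 132 reactions of the class are counted: their median correction is +12.4 kcal/mol, and four of five run from +11.5 kcal/mol to +14.1 kcal/mol; here it lies inside that range. Adding 12.4 kcal/mol to the electronic barrier of each of these reactions gave the one in free energy to within 1.7 kcal/mol in at least four cases in five: the margin to keep. Here: 15.8 kcal/mol plus 12.4 kcal/mol makes 28.2 kcal/mol, against 27.8 kcal/mol computed: 0.4 kcal/mol apart, inside the margin.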